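What would someone think on seeing only the two drawings? The forecaster thought of a chain that bends back on itself. The reactant is `N[C:2](N)=[N:8][N+:5]#[C:6][O-]` and the product is `N[C:2]1(N)[C:6](=O)[N:5]=[N:8]1`. One new bond has to appear, C2-C6, and the drawn product then holds a ring of four atoms: C2, C6, N5 and N8. No bond of the chain is lost along the way.

The forecaster reasoned that C6 would act as the attacking end of the cumulated unit. It reasoned that C2, with two amino groups on it, should be a poor partner for such an attack. The forecaster pictured the main cost as the bending of a linear unit into the small ring, and it expected a further cost from the loss of delocalisation around C2. Against that, the forecaster argued that the climb should stay limited, since no bond breaks and since the attacking carbon is tied to its target. On the energy balance, the forecaster judged that the product would be no great gain over the reactant, so that the saddle point should lie about midway along the path. From that position it inferred that the forming bond should still be clearly stretched against its final length.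

What has to be known now? To begin with, where the two carbons stand when the energy is at its top. The optimised saddle point, in which the reacting atoms form a ring of four atoms, has C2-C6 at 2.03 Å at the transition state. On that distance, the forecast of 2.05 Å for C2-C6 is 0.02 Å longer than the calculated value and counts as a hit. For scale, the closed ring shows C2-C6 at 1.58 Å at the product end of the path.

A distance alone does not say how much bond there is. A convention is needed here: by bond order is meant the Wiberg bond order in the IAO basis, by charge the IAO charge, at B3LYP-D3(BJ)/def2-SVP. The new contact carries a bond order of 0.39 for C2-C6 at the transition state, and C2-C6 has covered 44% of the way to its product bond order. What of the other three sides of the ring? They show a bond order of 1.25 for N5-C6, a bond order of 1.14 for C2-N8 and a bond order of 1.53 for N8-N5. Does the closure pass through any resting point? In the calculation the path has a single stage. As to where the top lies along that path, the blind forecast that the transition state would be central holds: the saddle point is central.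

Do the two carbons change in charge on the way up? The attacking carbon is found as C6 with a charge of 0.49 e at the reactant end of the path and as C6 with a charge of 0.32 e at the transition state. Its target appears as C2 with a charge of 0.36 e at the reactant end of the path and as C2 with a charge of 0.25 e at the transition state.

The remaining question is the height, and it needs a convention too: energies are given in electronic energy at M06-2X/def2-TZVP//B3LYP-D3(BJ)/def2-SVP in the gas phase, unless something else is named, and a barrier is counted from the minimum at the reactant end of the path. Between chain and ring the calculation finds a reaction energy of 39.1 kcal/mol in electronic energy between the minima at the two ends of the path at M06-2X/def2-TZVP//B3LYP-D3(BJ)/def2-SVP in the gas phase. At this level the product lies further uphill than the forecaster's guess on the energy balance suggested. The climb to the saddle point comes out as a 70.2 kcal/mol barrier in electronic energy above the minimum at the reactant end of the path at M06-2X/def2-TZVP//B3LYP-D3(BJ)/def2-SVP in the gas phase. The blind forecast of 27.0 kcal/mol for the barrier in electronic energy above the minimum at the reactant end of the path at M06-2X/def2-TZVP//B3LYP-D3(BJ)/def2-SVP in the gas phase lies 43.2 kcal/mol under the calculated value.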